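Question: for the reaction `C[CH:2]=[CH2:8].CC(C)[C:4](N)([OH:5])[CH3:7]>>C[CH:2]([CH3:8])[CH3:7].CC(C)[C:4](N)=[O:5]`, how high is the barrier, how long are O5-H5 and C4-C7 at the saddle point, and where does the transition state stand between the two sides?

The forecaster thought at once of a group transfer around a ring of six reacting atoms. The drawn structures give the bookkeeping. In the reactants `C[CH:2]=[CH2:8]` and `CC(C)[C:4](N)([OH:5])[CH3:7]`, the methyl carbon C7 sits on C4, and H5 sits on O5. In the products `C[CH:2]([CH3:8])[CH3:7]` and `CC(C)[C:4](N)=[O:5]`, C7 is bonded to C2 and the former H5 to C8. Two bonds form, C2-C7 and C8-H5. Two bonds break, C4-C7 and O5-H5. C4-O5 rises to a double bond, and C2-C8 drops to a single bond.

On the barrier, the forecaster reasoned that handing a saturated methyl carbon from one carbon to another should force it through a five-coordinate, distorted arrangement with poor overlap. It reasoned that alkyl transfers of this sort should cost more than the corresponding hydrogen transfers. The amino group on C4 was expected to help, since its lone pair could support the cationic character that would grow at C4 as the methyl group leaves. The forecaster judged the alkene to be unactivated, and it thought that delivery to the more substituted alkene carbon would add cost. From these points the forecaster concluded that the barrier should be high even though the reaction should release energy.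

On the geometry, the forecaster argued that the methyl transfer would be the hard event, so it expected a substantial stretch in the bond from C4 to C7. The forecaster thought that the hydrogen transfer would be the less advanced of the two. It reasoned that the oxygen should turn acidic only as the carbon-carbon bond cleaves, and that C8 would turn basic only once C2 begins to bind the methyl group. The bond from O5 to H5 was therefore expected to be moderately stretched. Weighing the energy release against these two stretches, the forecaster judged that the transition state would be central.

The RGD1 data set gives the saddle point and the energies: electronic energies at B3LYP-D3/TZVP in the gas phase, each side as the set optimised it, each molecule on its own. Ours, on the set's geometries, are the bond orders (Wiberg, IAO basis) and the IAO charges, at B3LYP-D3(BJ)/def2-SVP. The set assigned the saddle point to this reaction with a trained classifier, and it reports no path followed from it at a DFT level.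

The optimised saddle point has C4-C7 at 2.17 Å at the transition state. On that carbon-carbon distance: the forecast of 2.15 Å for C4-C7 was 0.02 Å too short, which counts as a hit. The same structure shows O5-H5 at 1.44 Å. The forecast of 1.15 Å for O5-H5 was 0.29 Å too short. The two forming contacts appear as C8-H5 at 1.21 Å and C2-C7 at 2.45 Å.

The bond orders say how far each bond has come. For the breaking pair, C4-C7 has made 53% of its change in bond order, and O5-H5 has made 69% of its change in bond order. For the forming pair, C8-H5 has made 63% of its change in bond order, and C2-C7 has made 34% of its change in bond order. Comparing across the ring: at the transition state, O5-H5 is further along than C2-C7. The forecaster's guess that the hydrogen transfer would be less advanced than the methyl transfer does not hold. Over all four, the four forming and breaking bonds have made 55% of their change in bond order on average at the transition state. As to where the saddle point stands, the blind forecast that the transition state would be central holds: the transition state is central.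

Now the energies. The calculation gives a -31.4 kcal/mol reaction energy. The way back has a 108.8 kcal/mol reverse barrier above the separate products. In the forward direction the climb comes out as a barrier of 77.5 kcal/mol above the separate reactants. Against this number, the blind forecast of 72.0 kcal/mol for the barrier was 5.5 kcal/mol too low. A second calculation, at the more reliable ωB97M-V/def2-TZVP//B3LYP-D3(BJ)/def2-SVP and with each molecule at its lowest located minimum, gives this step a forward barrier of 85.3 kcal/mol.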